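Student: How high is the barrier when the carbamoyl carbon of `NC(=O)C=C=O` moves from carbon to oxygen, and what does the transition state look like?

Let me begin with what a forecaster had in hand when the same question was put to it blind. It saw the two drawn structures, reactant `N[C:2](=O)[CH:3]=[C:6]=[O:8]` and product `N[C:2](=O)[O:8][C:6]#[CH:3]`. It was told which bonds change, at which level and in which medium the answer was wanted. It saw no energy, no length and no optimised geometry.

Read the drawings yourself before we go on. In the reactant, C2 carries an amino group and a carbonyl oxygen, and it is bonded to C3. C3 bears one hydrogen and is doubly bonded to C6, which in turn is doubly bonded to O8. In the product, C2 keeps its amino group and its carbonyl oxygen but is now attached to O8. So C2-O8 forms and C2-C3 breaks. C3-C6 is drawn as a triple bond in the product, and C6-O8 as a single bond. The reacting atoms C2, C3, C6 and O8 must close a ring of four atoms on the way.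

Now the reasoning from the structures alone. The forecaster pictured one continuous transfer of C2 across the ketene unit through that small ring. It reasoned that the ring should be costly to reach. It argued that the orbitals at the carbon end and at the oxygen end would be orthogonal, so that the shift should be awkward. The forecaster thought the amino group would make C2 a weaker partner for O8, which should give the shift no help. The forecaster judged the product to be the poorer arrangement of the atoms, and it concluded that the transition state would be late. From that it inferred that C2-C3 should be stretched a good way toward breaking. It expected C2-O8 to be short already, though still longer than a finished single bond. These costs were expected to pile up into the barrier it named.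

Then the calculation, starting with the geometry. The saddle point is identified by a single imaginary frequency of 571i cm-1. The migrating carbon starts with C2-C3 at 1.49 Å at the reactant end of the path. On the way across, the optimised structure has C2-C3 at 2.52 Å at the transition state. About this distance, the forecast of 1.95 Å for C2-C3 was 0.57 Å too short. The other contact of the migrating carbon is C2-O8 at 1.98 Å, to be set beside C2-O8 at 1.42 Å at the product end of the path. The blind forecast of 1.85 Å for C2-O8 at the transition state was 0.13 Å too short, which counts as a hit.

How far has each bond come? A word on terms is needed here: by bond order is meant the Wiberg bond order in the IAO basis, by charge the IAO charge, at B3LYP-D3(BJ)/def2-SVP. On that scale, C2-C3 has covered 90% of the way to its product bond order at the transition state, and C2-O8 has covered 24% of the way to its product bond order. In short, C2-C3 is further along than C2-O8 at the transition state. Averaging the pair, the two forming and breaking bonds have made 57% of their change in bond order on average at the transition state. As to where the saddle point lies on the path, the blind forecast that the transition state would be late does not hold: the saddle point is central.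

The charges tell how the fragments look while C2 is between its two partners. The migrating carbon goes from C2 with a charge of 0.45 e at the reactant end of the path to C2 with a charge of 0.60 e at the transition state. The oxygen goes from O8 with a charge of -0.25 e at the reactant end of the path to O8 with a charge of -0.47 e at the transition state.

That leaves your question about the height. The convention comes once: what follows is electronic energy at ωB97M-V/def2-TZVP on geometries from B3LYP-D3(BJ)/def2-SVP in the gas phase wherever nothing else is named, with each barrier counted from the minimum at the reactant end of the path. Between the two ends the calculation finds a reaction energy of 36.8 kcal/mol in electronic energy between the minima at the two ends of the path at ωB97M-V/def2-TZVP//B3LYP-D3(BJ)/def2-SVP in the gas phase. The climb to the four-atom ring is a barrier in electronic energy above the minimum at the reactant end of the path at ωB97M-V/def2-TZVP//B3LYP-D3(BJ)/def2-SVP in the gas phase that comes to 85.1 kcal/mol. Set against that number, the blind forecast of 45.0 kcal/mol for the barrier in electronic energy above the minimum at the reactant end of the path at ωB97M-V/def2-TZVP//B3LYP-D3(BJ)/def2-SVP in the gas phase was 40.1 kcal/mol too low.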